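Read as drawn, the reaction `[CH2:6]=[CH2:2].[H]/N=C/[C:9](=O)[CH2:7]C>>[H]/N=C/[C:9](=O)[CH2:2][CH2:6][CH2:7]C` starts from ethene, with hydrogen alone on its two carbons, and from a ketone whose carbonyl carbon stands between an imine carbon and an ethyl group.

The steps of one class all share one pattern of changing bonds between the same elements; in this step two carbon-carbon bonds form, a carbon-carbon bond breaks and a carbon-carbon double bond becomes a single bond; the members are steps that start from two molecules, taken from a public data set and computed anew. The class takes in which changing bonds share an atom and leaves out all else in a structure; in size the members go up to 10 non-hydrogen atoms.

In the ketone, C9 bears the carbonyl oxygen and the imine carbon, whose nitrogen carries a hydrogen, and it is bonded to C7, the methylene carbon of the ethyl group. In ethene the double bond joins the two methylene ends, C2 and C6. The bond that breaks is C7-C9, the single bond between the carbonyl carbon and that methylene carbon. C2-C9 forms at one end of the ethene unit and C6-C7 at the other, and C2-C6 drops to a single bond. The reacting atoms are C2, C6, C7 and C9, and at the saddle point they form a ring of four atoms. The product is an open chain with two new carbon-carbon bonds: C9 now bears C2 in place of C7, and C7 now bears C6 beside its methyl group, which makes a butyl group on the carbonyl carbon.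

The two barriers told here count from the separated molecules; in this class two molecules meet at the saddle point; all at B3LYP-D3(BJ)/def2-SVP in the gas phase, the geometries and harmonic frequencies too. Vibrations keep half a quantum each even at absolute zero: the zero-point energy; its change on the way to the saddle point goes into the barrier. In electronic energy the barrier is 66.1 kcal/mol, with zero-point energy 66.9 kcal/mol: this step's correction comes to +0.8 kcal/mol. Counted over 186 of the class's steps, the correction has a median of +0.9 kcal/mol; the middle four fifths reach from +0.1 kcal/mol to +1.5 kcal/mol; the step told here lies inside that range. The rule to carry over: electronic barrier plus 0.9 kcal/mol gives the barrier with zero-point energy, within 0.8 kcal/mol for at least four in five counted steps. On this step the rule predicts 67.0 kcal/mol, the calculation finds 66.9 kcal/mol, 0.1 kcal/mol away, inside the margin.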